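Study notes on what "the barrier" means for one saddle point. Start from the drawing, `Br[C:8]([CH:4]=[CH2:1])=[CH2:2].Clc1ccc(C[CH:3]=[O:6])cc1>>Clc1ccc(C[C@@H:3]2[CH2:2][C:8](Br)=[CH:4][CH2:1][O:6]2)cc1`: the bromine sits on C8, an inner diene carbon bonded to both C2 and C4. C1 and C2 are the bare methylene ends of the two double bonds. In the other partner, C3 is the aldehyde carbon, double-bonded to O6, and it carries a hydrogen and a methylene group leading to a para-chlorophenyl ring.

Two bonds form, C2-C3 and C1-O6, so a ring closes through O6, C3, C2, C8, C4 and C1. That ring has six atoms, with the bromine still on C8. C8-C4 rises to a double bond, while C2-C8, C4-C1 and C3-O6 each drop to a single bond. The step drawn here, read from left to right, is a hetero-Diels-Alder reaction of a diene with a heterodienophile. The transition state in the calculation is endo, with the reacting atoms in a ring of six.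

How high is the barrier of this step, from which point is it counted, and how far does its number move with the level?

Unless something else is named, an energy here is an electronic energy at ωB97M-V/def2-TZVP on geometries from B3LYP-D3(BJ)/def2-SVP in the gas phase and a barrier is counted from the separated molecules. In the calculation the step carries a barrier of 23.4 kcal/mol at ωB97M-V/def2-TZVP//B3LYP-D3(BJ)/def2-SVP in the gas phase, in electronic energy, above the separated molecules.

Now the zero. The two partners also form a complex, a minimum at the reactant end of the path and a starting point of its own. From there the same saddle point carries a barrier of 27.0 kcal/mol at ωB97M-V/def2-TZVP//B3LYP-D3(BJ)/def2-SVP in the gas phase, in electronic energy, above the complex of the two partners.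

How far apart do the two zeros lie at the level of the geometries? Counted from the complex of the two partners the barrier in electronic energy at B3LYP-D3(BJ)/def2-SVP in the gas phase is 5.3 kcal/mol higher than counted from the separated molecules. The depth of the complex is no sharp number here: in a double-zeta basis close partners borrow each other's basis functions, and that lowers both the complex and the transition state by a few kcal/mol against the separated molecules.

Next the level of theory, with the structures held fixed. Level after level on the same structures (the saddle point and the minima on both sides, from B3LYP-D3(BJ)/def2-SVP), the barrier in electronic energy above the separated molecules in the gas phase reads 17.2 kcal/mol at B3LYP-D3(BJ)/def2-SVP, 21.2 kcal/mol at B3LYP-D3(BJ)/def2-TZVP, 15.4 kcal/mol at PBE0-D3(BJ)/def2-SVP, 20.8 kcal/mol at ωB97X-D/def2-SVP and 23.4 kcal/mol at ωB97M-V/def2-TZVP. Now the shifts, one swap at a time. Keeping the functional and changing the basis, in electronic energy in the gas phase, the change from B3LYP-D3(BJ)/def2-SVP to B3LYP-D3(BJ)/def2-TZVP//B3LYP-D3(BJ)/def2-SVP raises the barrier, counted from the separated molecules, by 4.0 kcal/mol. Keeping the basis and changing the functional, in electronic energy in the gas phase, the change from B3LYP-D3(BJ)/def2-SVP to PBE0-D3(BJ)/def2-SVP//B3LYP-D3(BJ)/def2-SVP lowers the barrier, counted from the separated molecules, by 1.8 kcal/mol. One further swap of functional: in electronic energy in the gas phase, the change from B3LYP-D3(BJ)/def2-SVP to ωB97X-D/def2-SVP//B3LYP-D3(BJ)/def2-SVP raises the barrier, counted from the separated molecules, by 3.6 kcal/mol.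

Solvent comes last, with two continuum models for each of two solvents. For the polar pair, at B3LYP-D3(BJ)/def2-SVP, in electronic energy, a conductor-like polarizable continuum model of acetonitrile in place of the gas phase raises the barrier, counted from the separated molecules, by 1.9 kcal/mol. Beside that, at B3LYP-D3(BJ)/def2-SVP, in electronic energy, the SMD (solvation model based on density) continuum model of acetonitrile in place of the gas phase raises the barrier, counted from the separated molecules, by 1.7 kcal/mol. Then the other solvent: at B3LYP-D3(BJ)/def2-SVP, in electronic energy, a conductor-like polarizable continuum model of toluene in place of the gas phase moves the barrier, counted from the separated molecules, by 1.0 kcal/mol: the two values count as about the same. Its second model completes the set: at B3LYP-D3(BJ)/def2-SVP, in electronic energy, the SMD (solvation model based on density) continuum model of toluene in place of the gas phase raises the barrier, counted from the separated molecules, by 1.3 kcal/mol.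

Where does the step lead? The ring closure has a -23.6 kcal/mol reaction energy at B3LYP-D3(BJ)/def2-SVP in the gas phase, in electronic energy, between the minima at the two ends of the path. The step ends with a -25.2 kcal/mol reaction energy at ωB97M-V/def2-TZVP//B3LYP-D3(BJ)/def2-SVP in the gas phase, in electronic energy, between the minima at the two ends of the path.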